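A: The bonds to make and break can be read from `CO[C:1]1=[CH:5][C@H:6](C[Si](C)(C)C)[C:9]1=O>>CO[C:1](/[CH:5]=[CH:6]\C[Si](C)(C)C)=[C:9]=O`. C9-C6 breaks. C9-C1 rises to a double bond, C5-C6 rises to a double bond, and C1-C5 drops to a single bond.

B: Which bond forms between atoms that are apart in the reactant?

A: None does. In the reactant C1, C5, C6 and C9 make up a four-membered ring, and in the product the same carbons form an open chain running C6, C5, C1, C9.

B: What does each ring carbon carry?

A: C1 bears the methoxy group, C5 one hydrogen, C6 one hydrogen and the trimethylsilylmethyl group, and C9 the carbonyl oxygen.

B: And where do those groups end up in the product?

A: Each stays on its own carbon. C9 now has double bonds to C1 and to the oxygen, so it is the middle carbon of a ketene, and C1, still bearing the methoxy group, is the other ketene carbon.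

B: What becomes of the stereocentre at C6?

A: It is gone, as C6 is a doubly bonded carbon in the product. The drawing now carries a geometry at the C5-C6 double bond instead: C1 and the silylmethyl group stand cis across it.

B: What is the tally of bonds, then?

A: The reactant as drawn has two double bonds and one ring, and the product has three double bonds and no ring.

B: How high is the barrier to this opening?

A: Energies are electronic, at B3LYP-D3(BJ)/def2-SVP; the barrier is counted from the minimum at the reactant end of the path; each number in a solvent rests on single points at the gas-phase geometries and is set against the gas phase; 0.5 kcal/mol or less counts as about the same. The calculation finds a barrier of 34.5 kcal/mol in the gas phase.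

B: With the conductor-like model, acetonitrile raises the barrier by 0.5 kcal/mol; toluene raises it by 0.3 kcal/mol: both count as about the same as in the gas phase.

A: With SMD, acetonitrile raises the barrier by 0.7 kcal/mol; toluene raises it by 0.5 kcal/mol: the second counts as about the same as in the gas phase.

B: For each solvent the two continuum models, the conductor-like one and SMD, give barriers within 0.5 kcal/mol of each other.

A: By charge is meant the IAO charge. The labelled atoms are C1, C5, C6 and C9, the carbons of the ring as drawn in the reactant: C9-C6 breaks, C9-C1 rises to a double bond, C5-C6 rises to a double bond, and C1-C5 drops to a single bond.

B: The labelled atoms bear about as much charge, whatever its sign, at the transition state as at the reactant end of the path. Take 100 steps computed alike whose labelled atoms bear about as much charge, signs aside, at the transition state: acetonitrile in the conductor-like model lowers the barrier in 48 of them, leaves it about the same in 35 and raises it in 17; this step is among the 35 with about the same barrier; in SMD acetonitrile raises this step's barrier.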